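On seeing the structures, the forecaster thought of a tert-butyl group that should hop from oxygen to nitrogen inside a small ring of reacting atoms. The reactant is `C[C@H](NN)OC(C)(C)C`, or with labels `C[C:3](C)(C)[O:2][C@H:1](C)[NH:6]N`. In it the tert-butyl carbon C3 is bonded to O2, O2 is bonded to C1, and C1 carries a methyl group, a hydrogen and the nitrogen N6, which is bonded to a terminal amino nitrogen. The products are `C[C:3](C)(C)[NH:6]N` and `C[CH:1]=[O:2]`. Setting the two sides next to each other, C3-N6 forms, C3-O2 breaks, C1-N6 breaks, and C1-O2 rises to a double bond. The four atoms C1, O2, C3 and N6 make up the ring of reacting atoms.

The forecaster reasoned that a ring this small should be costly to reach. It reasoned that substitution from the front side at a carbon bearing three methyl groups would be unfavourable, so the barrier should be high. Two things were expected to soften this. The forecaster thought that the tert-butyl group could take on cationic character, so that C3-O2 could stretch a long distance. The forecaster also judged that N6 should be a good nucleophile, with its lone pair expected to be raised by the neighbouring amino nitrogen. Against that, the forecaster argued that separating charge with no surrounding medium would be expensive, so the barrier should stay high.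

On geometry, the forecaster expected C3-O2 to be heavily broken, since it pictured the tertiary carbon leaving with cationic character while the new bond to nitrogen would not yet be well formed. The forecaster reasoned that C1-N6 would have to lengthen too, so that nitrogen could reach C3 and the carbonyl group could develop. That stretch was expected to be the lesser of the two. With one breaking bond expected to be very long and the other moderately stretched, the forecaster judged that the transition state would be central.

Bond orders (Wiberg, IAO basis) and IAO charges are ours, at B3LYP-D3(BJ)/def2-SVP on the geometries of the RGD1 data set. The saddle point and the energies are that set's own: electronic energies at B3LYP-D3/TZVP in the gas phase, each side as the set optimised it, each molecule on its own. The set assigned the saddle point to this reaction with a trained classifier, and it reports no path followed from it at a DFT level.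

The tert-butyl carbon is the natural place to look at the saddle point. The optimised structure has C3-O2 measuring 2.40 Å at the transition state. On that distance, the forecast of 2.40 Å for C3-O2 came out exactly right, which counts as a hit. The other contact of C3 appears as C3-N6 measuring 2.39 Å. In bond-order terms the calculation finds a bond order of 0.30 for C3-O2 and a bond order of 0.27 for C3-N6.

Next comes the bond that ties nitrogen to the future aldehyde carbon. Here the saddle point shows C1-N6 measuring 1.50 Å. The forecast of 1.75 Å for C1-N6 came out 0.25 Å too long. Its bond order can be set beside that of the carbon-oxygen bond to the tert-butyl group: the bond order of C1-N6 at the transition state, 0.88, is larger than that of C3-O2, 0.30. The developing carbonyl bond has a bond order of 1.17 for C1-O2 at the transition state.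

How far has each bond come, counted as a share of its change between the reactant and the products? C3-O2 has made 68% of its change in bond order, and C3-N6 has made 28% of its change in bond order. For the bond from C1 to nitrogen, C1-N6 has made 12% of its change in bond order. Comparing the two bonds at C3, at the transition state, C3-N6 is less advanced than C3-O2. Over all of them, the three forming and breaking bonds have made 36% of their change in bond order on average at the transition state. As for where the saddle point sits between the two sides, the blind forecast that the transition state would be central does not hold: this is an early transition state.

Now the energies. The products come out with a reaction energy of 9.4 kcal/mol. The way back has a 54.7 kcal/mol reverse barrier above the separate products. In the forward direction the computed climb is a 64.0 kcal/mol barrier above the reactant. The blind forecast of 68.0 kcal/mol for the barrier came out 4.0 kcal/mol too high.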